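Take this step: `[Pd:6](<-[P:2](C)(C)C)([C@H:1]([CH2:4]c1cccc(N2C(SCC)=NCC2=O)c1C)C(OC)=O)[Br:3]>>[PdH:6]<-1(<-[P:2](C)(C)C)(<-[CH:4](c2cccc(c2C)N2C(SCC)=NCC2=O)=[CH:1]1C(OC)=O)[Br:3]`. Begin at the far end, at the ring with two nitrogens, a carbonyl and an ethylthio group. That ring hangs from a benzene ring, which carries a methyl group beside its bond to C4. Walk on to C4, bonded to H4 and C1, and then to C1, which carries a methyl ester and reaches Pd6. Arrows mark ligand atoms that lend electrons to the metal, and neighbouring carbons with arrows are held side-on as one unit. The origin of coordinates and energies is a neural network potential, OrbMol v2. What sits on the metal? In the starting complex Pd6 holds trimethylphosphine and bromide. At the start H4 and C4 are held by Pd6 in an agostic contact, which the drawing does not show. What kind of step is this? What happens here is the loss of a beta hydrogen from a palladium alkyl to the metal. As drawn, Pd6-H4 forms, and C4-H4 breaks; C4 joins Pd6 as part of the bound alkene. At the end the two groups on the bound alkene stand on one side of the double bond. On Pd6, C1 lies opposite P2 at the start and the former H4 opposite Br3 at the end, and no rearranged form was computed.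

A blind forecast came first; it saw the drawing, the kind of step and a note on the starting form, and no number. The forecaster judged the start already primed, with the last site on the metal occupied and no ligand needing to leave, so the step looked like a short slide of H4 from C4 to the metal with little movement of the heavy atoms. C1, opposite the strongly donating phosphine, seemed ready to loosen its hold, H4 seemed comfortable opposite the bromide, and C4, attached to the aryl ring, seemed willing to give up its hydrogen as the new double bond gained conjugation with that ring. The ester on C1 promised to help the end form by accepting electrons back from the metal. Against this, the forecaster weighed the same ester, which strengthened the bond from metal to alkyl, and the stabilised agostic start, while the methyl on the aryl ring added only mild crowding and the distant ring counted for little. The forecaster settled on a small barrier and a fairly late saddle point, with the new bond to the metal almost fully made.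

Now the calculation. OrbMol v2 was fitted to ωB97M-V/def2-TZVPD; a small network taught at that level on like steps corrected its electronic energies. How tall is this step? The measure is gas-phase electronic energy, from the starting form, save where noted. The computation shows a barrier that comes to 2.7 kcal/mol in electronic energy. A single starting conformer lies behind the barrier. For the barrier in electronic energy the guess stood at 6.0 kcal/mol, 3.3 kcal/mol too high. Is the end any lower than the start? End minus start is 0.6 kcal/mol in electronic energy, too little to call one the lower. In one direction, forward or back, the barrier is near the error of the method. Zero-point energy is missing from the electronic energies, while a hydrogen moves in this step. The thermal terms stem from the potential without the correction. The step carries an activation barrier of 2.9 kcal/mol in free energy (298 K, one atmosphere, Grimme's treatment of low modes). The free energy of the step at 298 K comes to 1.0 kcal/mol.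

Where does H4 stand on its way across? C4-H4 is 1.20 Å before the step and 1.67 Å at the transition state. For C4-H4 in the transition state the forecast came to 1.48 Å, 0.19 Å too short. Pd6-H4 is 1.56 Å in the transition state and 1.54 Å after the step. The forecast of 1.60 Å for Pd6-H4 in the transition state was 0.04 Å too long. The angle C4-H4-Pd6 runs from 88° at the saddle point to 72° after the step. What about the heavy atoms? Pd6-C4 is 2.29 Å before the step and 2.25 Å in the transition structure. At the transition state Pd6-C1 is 2.15 Å; it is 2.04 Å before the step and 2.26 Å after the step. C1-C4 is 1.49 Å before the step, 1.41 Å in the transition state and 1.37 Å after the step. Before the step Pd6-Br3 is 2.44 Å, at the transition state 2.49 Å, after the step 2.53 Å. Pd6-P2 reads 2.28 Å at the transition state, against 2.33 Å before the step and 2.24 Å after the step.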